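`C=N/[N+:8](C)=[C-:3]\[CH2:5][CH:7](C)O`

Two bonds carry this step. C7-C3 forms and C7-C5 breaks. I start from `C=N/[N+:8](C)=[C-:3]\[CH2:5][CH:7](C)O`. There C3 bears the formal negative charge and N8 the formal positive one. C3 is joined to N8 on one side and to the methylene carbon C5 on the other. C5 holds C7, the carbon that carries the methyl group and the hydroxyl group.

I write down where the atoms end up: `C=N[N:8](C)[C:3](=[CH2:5])[CH:7](C)O`. C7 now sits on C3. C5 has become a terminal methylene carbon. The formal charges on N8 and C3 are gone. The drawing shows N8-C3 drops to a single bond. It shows C3-C5 rises to a double bond. So C7 moves from one carbon to its neighbour, and the two bonds around C3 trade their orders.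

I picture the saddle point. The reacting atoms C3, C5 and C7 form a ring of three atoms there. C7 is the migrating corner. I commit to that picture and move on.

Now the energies. The saddle point and the minima on both sides were optimised at B3LYP-D3(BJ)/def2-SVP. The other two levels are single points on those same structures. What is open? How high is the climb for this migration? How does the number change when the level changes? What does the reaction energy come to at each level?

I fix the convention before any number: what follows is electronic energy at B3LYP-D3(BJ)/def2-SVP in the gas phase wherever nothing else is named, with each barrier counted from the minimum at the reactant end of the path.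

Barriers are my starting question. According to the calculation, with the saddle point and the minima on both sides kept as optimised at B3LYP-D3(BJ)/def2-SVP, the barrier in electronic energy above the minimum at the reactant end of the path in the gas phase comes to 48.0 kcal/mol at M06-2X/def2-TZVP, 49.4 kcal/mol at ωB97M-V/def2-TZVP and 44.5 kcal/mol at B3LYP-D3(BJ)/def2-SVP.

Next I turn to the energy between the two ends. At the geometry's own level the calculation gives a reaction energy of -32.3 kcal/mol in electronic energy between the minima at the two ends of the path at B3LYP-D3(BJ)/def2-SVP in the gas phase. The next functional gives a reaction energy of -30.4 kcal/mol in electronic energy between the minima at the two ends of the path at M06-2X/def2-TZVP//B3LYP-D3(BJ)/def2-SVP in the gas phase. The third gives a reaction energy of -28.7 kcal/mol in electronic energy between the minima at the two ends of the path at ωB97M-V/def2-TZVP//B3LYP-D3(BJ)/def2-SVP in the gas phase.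

Now the shifts of the barrier against the geometry's own level, in the same order of levels. For this saddle point, going from B3LYP-D3(BJ)/def2-SVP to M06-2X/def2-TZVP//B3LYP-D3(BJ)/def2-SVP, in electronic energy in the gas phase, raises the barrier, counted from the minimum at the reactant end of the path, by 3.5 kcal/mol. For the remaining functional, going from B3LYP-D3(BJ)/def2-SVP to ωB97M-V/def2-TZVP//B3LYP-D3(BJ)/def2-SVP, in electronic energy in the gas phase, raises the barrier, counted from the minimum at the reactant end of the path, by 4.8 kcal/mol.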